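`C[C-:1]=[N+:5]=[CH:4][C:8](C)(O)[C:3]#N`

On C1 sits a methyl group; on C8 sit a methyl group, a hydroxyl group and a cyano group, whose carbon is C3; C4, next to C8, bears one hydrogen. The step is `C[C-:1]=[N+:5]=[CH:4][C:8](C)(O)[C:3]#N>>C/[C:1]([C:3]#N)=[N:5]/[CH:4]=[C:8](/C)O`. The steps classed with this one are steps that start from one molecule, taken from a public data set and computed anew; they share one pattern of bonds with it: a carbon-carbon bond forms, a carbon-carbon bond breaks, a carbon-carbon single bond becomes a double bond and a carbon-nitrogen double bond becomes a single bond. Membership goes by the changing bonds and by which of them share an atom, not by what else the molecule bears; the largest member has 9 non-hydrogen atoms.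

What is the reactant? It is an open chain whose backbone runs from C1 through N5 and C4 to C8. N5 stands between two double bonds, one to C1 and one to C4, and carries a positive formal charge, while C1 carries a negative formal charge. The four bonds of C8 are all single, and C8 bears no hydrogen.

Which bonds change? The cyano group passes from C8 to C1, attached through its carbon C3: C8-C3 breaks and C1-C3 forms. In the same step C4-N5 drops to a single bond and C8-C4 rises to a double bond. At the saddle point the reacting atoms C1, C3, C4, N5 and C8 form a ring of five atoms.

What is new in the product? C1 now bears the cyano group beside its methyl group, and neither C1 nor N5 carries a formal charge. C8 now has a double bond to C4.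

Barriers from the minimum at the reactant end of the path, in electronic energy, in the gas phase, on geometries optimised at B3LYP-D3(BJ)/def2-SVP. This step's barrier reads 25.0 kcal/mol at B3LYP-D3(BJ)/def2-SVP and 26.3 kcal/mol at ωB97M-V/def2-TZVP, a move by +1.3 kcal/mol. Eight of ten of the 38 steps of its class computed alike show a move between -3.6 kcal/mol and +3.0 kcal/mol, with a median of +0.7 kcal/mol: this step lies inside that span. The class moves by +0.7 kcal/mol in the median, by less than its allowance; on a single step the median may help or not; for a next step computed alike expect the barrier at ωB97M-V/def2-TZVP within 4.3 kcal/mol of its barrier at B3LYP-D3(BJ)/def2-SVP plus the class's median: in the class itself that held for eight of ten or more of the steps. Taken as it is, this step's barrier at B3LYP-D3(BJ)/def2-SVP misses the one at ωB97M-V/def2-TZVP by 1.3 kcal/mol; with the median added the sum reads 25.7 kcal/mol and misses by 0.6 kcal/mol: within the allowance. This step is one of the 38 steps counted.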